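Which groups sit on or next to the reacting atoms of `C[Si](C)(C)c1cccc(-[c:6]2[n:1][s:5][c:8](=O)[o:2]2)c1>>C[Si](C)(C)c1cccc([C:6]#[N+:1][S-:5])c1.O=[C:8]=[O:2]`?

As drawn, from left to right, this step is a loss of carbon dioxide from a 1,3,4-oxathiazol-2-one to a nitrile sulfide.

C6 carries a benzene ring, attached through one of its ring carbons. A trimethylsilyl group stands on that benzene ring, meta to the carbon that holds C6. C8 carries a doubly bonded oxygen, drawn without a label. N1, S5 and O2 carry no group at all: each has ring neighbours alone.

How are the reacting atoms joined in the reactant? They form one five-membered ring. Going round it, C6 is bonded to N1, N1 to S5, S5 to C8, C8 to O2, and O2 back to C6. The ring therefore holds one atom each of nitrogen, sulfur and oxygen, and two of carbon.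

Which bonds change? C6-O2 breaks and S5-C8 breaks. Two bonds break, none forms, and the ring opens at two places, so two molecules leave the one. The part with C8, O2 and the unlabelled oxygen separates from the part with C6, N1 and S5. The nitrogen-sulfur bond stays in place, as do the benzene ring and the trimethylsilyl group.

What is new in the products? C8-O2 rises to a double bond, and C8 now bears two doubly bonded oxygens, with O2 bonded to C8 alone. C6-N1 stands as a triple bond, and C6 bears the benzene ring and N1. N1 carries a formal positive charge, and S5, now a terminal atom, a formal negative charge.

The geometries come from B3LYP-D3(BJ)/def2-SVP; the barriers, electronic energies in the gas phase, count from the reactant at its lowest located minimum.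

-0.6 kcal/mol: by so much this step's barrier moves from B3LYP-D3(BJ)/def2-SVP, 33.4 kcal/mol, to B3LYP-D3(BJ)/def2-TZVP, 32.8 kcal/mol. Its class, 97 steps computed alike, has a median of -0.6 kcal/mol for that change, with eight of ten from -0.8 kcal/mol to -0.3 kcal/mol: this step lies inside that span. What to allow for on a next step of this class computed alike: 0.3 kcal/mol around the barrier at B3LYP-D3(BJ)/def2-SVP with the class's median added, as in eight of ten or more of these steps. For this step the sum is 32.8 kcal/mol and the barrier at B3LYP-D3(BJ)/def2-TZVP 32.8 kcal/mol: 0.0 kcal/mol apart, within the allowance. This step's barrier is better taken from ωB97M-V/def2-TZVP, which on the same geometries gives 40.9 kcal/mol.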